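Which bonds change in `COC(=O)[C:7](/[CH:8]=[N:2]/c1ccoc1)=[N+:4]=[N-:9]>>COC(=O)[c:7]1[cH:8][n:2](-c2ccoc2)[n:9][n:4]1`, and what barrier does this step have? As drawn, from left to right, this step is a ring closure of an alpha-diazoimine to a 1,2,3-triazole. C7 of the reactant carries the methyl ester group and the diazo unit, whose inner nitrogen N4 bears the formal plus charge and whose end nitrogen N9 bears the formal minus charge. Bonded to C7 is C8, a carbon with one hydrogen, joined by a double bond to the imine nitrogen N2. N2 carries a furan ring, attached through a ring carbon that has no bond to the ring oxygen. The chain of C8, C7, N4 and N9 with N2 counts five atoms, and its two end atoms, N2 and N9, are the pair that must bond. The new bond N2-N9 closes a five-membered ring of three nitrogens and two carbons. In this ring, C8-C7 rises to a double bond, and N2-C8 and C7-N4 each drop to a single bond. N2 now bears C8, N9 and the furan ring, and N9 stands between N2 and N4. The product carries no formal charges. On geometries from B3LYP-D3(BJ)/def2-SVP throughout: electronic energies in the gas phase, with barriers from the reactant at its lowest located minimum. At B3LYP-D3(BJ)/def2-SVP this step's barrier is 7.8 kcal/mol, at B3LYP-D3(BJ)/def2-TZVP 8.9 kcal/mol: a move by +1.1 kcal/mol. Its class, 80 steps computed alike, has a median of +1.0 kcal/mol for that change, with eight of ten from +0.5 kcal/mol to +1.3 kcal/mol: this step lies inside that span. The barrier at B3LYP-D3(BJ)/def2-TZVP of a next step computed alike is estimated by its barrier at B3LYP-D3(BJ)/def2-SVP with the class's median added, give or take 0.5 kcal/mol: the sum lay that near in eight of ten or more of the steps counted. Left as it stands, this step's 7.8 kcal/mol at B3LYP-D3(BJ)/def2-SVP lies 1.1 kcal/mol from its barrier at B3LYP-D3(BJ)/def2-TZVP; the sum with the median, 8.8 kcal/mol, is 0.1 kcal/mol off, within the allowance. This step is itself among the 80 steps counted.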